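I begin with the groups beside the amide nitrogen. In `Cc1ccc(S(=O)(=O)n2c[c:7]([CH2:1][N:4]([C:2](=[O:3])[CH3:5])[CH2:6]c3cn(Cc4cccc(F)c4F)nn3)c3ccccc32)cc1`, molecule A, the carbonyl carbon C2 carries the methyl group C5. N4 carries the methylene C1, which leads to an indole ring at C7, and the methylene C6, which leads to a triazole ring. In `O=C(NO)c1ccc([CH2:8][N:13]([CH2:9]c2nnnn2Cc2ccccc2)[C:10]([c:11]2ccccc2)=[O:12])cc1`, molecule B, the carbonyl carbon C10 carries a phenyl ring through C11. N13 carries the methylene C8, which leads to a benzene ring with a hydroxamic acid at its far end, and the methylene C9, which leads to a tetrazole ring with a benzyl group on it. I see the same core in both: a carbonyl, a nitrogen, a pair of methylene arms, each arm ending in a ring. The difference on the carbonyl carbon is plain: a methyl group in A, a phenyl ring in B. The arms differ too.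

The step, each time, is a turn about the carbon-nitrogen bond in a tertiary amide. Where do my numbers come from? Both geometries and energies rest on a neural network potential, OrbMol v2. I follow molecule A first. C1 and C6 of molecule A trade places: C1 is on the side of O3 in the first minimum, C6 in the second minimum. In the first minimum the torsion angle O3-C2-N4-C6 of molecule A is about 165°, at the transition state 61°, in the second minimum about 0°. At the saddle point the torsion O3-C2-N4-C1 of molecule A comes to -77°; it is about 5° in the first minimum and about 175° in the second minimum. At the saddle point C1 and C6 of molecule A straddle the carbonyl plane and lean toward O3. Now I check the moving bond and its nitrogen. C2-N4 of molecule A reads 1.44 Å at the saddle, against 1.37 Å in the first minimum and 1.37 Å in the second minimum. The total of the bond angles around N4 of molecule A goes from 357° in the first minimum to about 345° at the saddle point and to 360° in the second minimum. I glance at the carbonyl and its methyl group. C2-O3 of molecule A reads 1.20 Å in the transition state, against 1.22 Å in the first minimum and 1.22 Å in the second minimum. C2-C5 of molecule A moves from 1.51 Å through 1.50 Å in the transition structure to 1.51 Å. I look along the indole arm. N4-C1 of molecule A turns as well on the way: the torsion C2-N4-C1-C7 of molecule A goes from about 95° in the first minimum to 84° at the saddle and to about 135° in the second minimum.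

What does the climb cost? Numbers mean gas-phase electronic energy, measured from the first minimum. I read a barrier of 22.2 kcal/mol for molecule A. One starting conformer of each molecule was followed. I also note a barrier of 18.0 kcal/mol for the way back of molecule A. The second minimum of molecule A sits 4.2 kcal/mol above the first.

I turn to the second drawing. C8 and C9 of molecule B trade places: C8 is on the side of O12 in the first minimum, C9 in the second minimum. The torsion O12-C10-N13-C8 of molecule B moves from about 10° through 79° in the transition structure to about 165°. The dihedral angle O12-C10-N13-C9 of molecule B goes from about -170° in the first minimum to -71° at the transition state and to about -5° in the second minimum. At the saddle point C8 and C9 of molecule B straddle the carbonyl plane and lean toward O12. In the first minimum C10-N13 of molecule B is 1.37 Å, at the saddle point 1.43 Å, in the second minimum 1.36 Å. At the transition state the angle sum at N13 of molecule B comes to about 350°; it is 360° in the first minimum and 359° in the second minimum. C10-O12 of molecule B goes from 1.22 Å in the first minimum to 1.21 Å in the transition structure and to 1.22 Å in the second minimum. C10-C11 of molecule B reads 1.49 Å at the saddle, against 1.50 Å in the first minimum and 1.50 Å in the second minimum. The group joined through C10-C11 of molecule B turns as well. On the energy side I find a climb of 16.5 kcal/mol to the saddle point for molecule B and a return barrier of molecule B of 15.1 kcal/mol. The second minimum of molecule B sits 1.4 kcal/mol above the first. A single way over the top was computed for each molecule, and others may exist. I keep the origin of these numbers in mind. The potential imitates ωB97M-V in def2-TZVPD. Now I set the climbs side by side. Molecule B passes over a barrier 5.7 kcal/mol lower than that of molecule A. I look back at the drawings: a methyl group against a phenyl ring, and different arms. These are different molecules, so a gap in barrier need not come from the axis alone.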